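Which bonds are new and which are gone on the product side of `O=S(=O)(c1ccccc1)[CH:8]=[N+:6]=[N-:2].FC(F)[C:9]#[CH:1]>>O=S(=O)(c1ccccc1)[C@@H:8]1[N:6]=[N:2][CH:1]=[C:9]1C(F)F`, and what stands at the reacting atoms?

The ring of atoms in which the bonds change has five members: C8, N6 and N2 come from `O=S(=O)(c1ccccc1)[CH:8]=[N+:6]=[N-:2]`, and C9 and C1 come from `FC(F)[C:9]#[CH:1]`. As drawn, from left to right, this step is a 1,3-dipolar cycloaddition of a diazo compound to an alkyne.

The left side holds two separate molecules. In the diazo compound, C8, N6 and N2 form an open chain, with a positive formal charge on N6 and a negative formal charge on N2. C8 carries one hydrogen and a phenylsulfonyl group. The other molecule is a terminal alkyne: C1 carries a hydrogen, and C9 carries a difluoromethyl group.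

The right side holds one molecule, `O=S(=O)(c1ccccc1)[C@@H:8]1[N:6]=[N:2][CH:1]=[C:9]1C(F)F`, a neutral ring with neither of those formal charges. Two bonds form. C8-C9 joins the diazo carbon to the alkyne carbon that bears the difluoromethyl group. N2-C1 joins the end nitrogen to the alkyne carbon that bears the hydrogen. No bond breaks outright. C8-N6, a double bond on the left, drops to a single bond. C9-C1, a triple bond on the left, drops to a double bond. The phenylsulfonyl group and the difluoromethyl group now stand on neighbouring ring atoms. C8 is a stereocentre in the product, and the drawing specifies its configuration.

In this class two molecules become one; a reaction energy here is the product side's energy less the reactant side's, taken between the separate, relaxed molecules of the two sides; energies, geometries and harmonic frequencies alike come from B3LYP-D3(BJ)/def2-SVP, gas phase. A correction of +4.6 kcal/mol leads from this step's reaction energy of -61.5 kcal/mol in electronic energy to -56.9 kcal/mol with zero-point energy. Zero-point energy is what vibrations hold even at absolute zero; one molecule made from two has more vibrations than the two had together. Whatever the class, over 22,029 computed steps in which two molecules become one, the largest with 28 non-hydrogen atoms, the median correction is +4.5 kcal/mol, four in five from +3.4 kcal/mol to +5.6 kcal/mol; a step of an unknown class can go by this: add 4.5 kcal/mol to its electronic reaction energy, give or take 1.1 kcal/mol. That margin comes from the classes counted, most of them cycloadditions, and holds less often outside them. Counting this class alone, 479 steps give a median correction of +4.5 kcal/mol, four in five between +3.7 kcal/mol and +5.4 kcal/mol; this step lies inside that range. With the class known, add 4.5 kcal/mol to a further step's electronic reaction energy to get the one with zero-point energy, with a margin of 0.9 kcal/mol (how far that range reaches from its median); both margins are on the correction between the two kinds of energy, neither on the level's own error. This step by the coarser rule: -57.0 kcal/mol, against -56.9 kcal/mol from the calculation, a gap of 0.1 kcal/mol, inside that rule's margin of 1.1 kcal/mol. Worked with the class's median, -61.5 kcal/mol plus 4.5 kcal/mol comes to -57.0 kcal/mol, 0.1 kcal/mol from the computed -56.9 kcal/mol, inside the class's margin of 0.9 kcal/mol; here the two rules come equally near.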